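Let us look at which groups sit on the reacting atoms in `c1ccc([C:4]#[N+:7][CH2-:3])cc1.COCC[C:9]#[CH:2]>>COCC[C:9]1=[CH:2][CH2:3][N:7]=[C:4]1c1ccccc1`. Partner A is `[CH2-:3][N+:7]#[C:4]c1ccccc1`, which bears C3, C4 and N7, and partner B is `[CH:2]#[C:9]CCOC`, which bears C2 and C9. C4 carries the phenyl group, N7 stands between C4 and C3, and C3 is a methylene end with the formal negative charge. On the other molecule, C2 carries a hydrogen and C9 carries the methoxyethyl chain. As drawn, from left to right, this step is a 1,3-dipolar cycloaddition of a nitrile ylide to an alkyne. Two bonds form, C3-C2 and C4-C9, and the triple bonds C9-C2 and C4-N7 drop to double bonds. The product as drawn holds a five-membered ring.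

What would we look for from these drawings alone? The forecaster reasoned, probably mistakenly, that the highest occupied orbital would be concentrated on C3; in a nitrile ylide of this kind that orbital is usually held to be largest on the nitrile carbon, C4. From that premise it reasoned that C3 would seek C2, the alkyne carbon that bears only a hydrogen. The forecaster assumed that the chain on C9 would get in the way of C4-C9. The phenyl group on C4 should slightly delay that bond as well. The forecaster concluded that C3-C2 would be further along than C4-C9 at the transition state. It expected C3-C2 to be markedly shorter than C4-C9. The forecaster judged the dipole highly reactive and the alkyne unactivated, and it guessed the height of the barrier from that pair.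

Now the transition state. Charges are IAO charges and bond orders are Wiberg bond orders in the IAO basis, at B3LYP-D3(BJ)/def2-SVP. The optimised structure has lengths of 2.45 Å for C4-C9 and 2.46 Å for C3-C2 at the transition state. For the bond at the phenyl end, the forecast of 2.58 Å for C4-C9 was 0.13 Å too long, which counts as a hit. The forecast of 2.22 Å for C3-C2 was 0.24 Å too short. For scale, the path ends with C4-C9 at 1.50 Å at the product end of the path and C3-C2 at 1.50 Å.

How far has each new bond come? We find C4-C9 with a bond order of 0.19 at the transition state and C3-C2 with a bond order of 0.22. In terms of the whole journey, C4-C9 has covered 18% of the way to its product bond order, and C3-C2 has covered 21% of the way to its product bond order. The blind forecast that C3-C2 would be further along than C4-C9 at the transition state does not hold: C3-C2 and C4-C9 are about equally far along at the transition state. Inside the partners, the same structure has C9-C2 with a bond order of 2.64 at the transition state and C3-N7 with a bond order of 1.45.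

Where does this point lie between the two ends? The two forming bonds have made 20% of their change in bond order on average, and the transition state is early. Along the path the bonds change in one stage.

Which partner gives electrons on the way there? Partner A has given up 0.09 e of charge at the transition state, and partner B has taken up 0.09 e of charge at the transition state.

That brings us to the height of the climb. Barriers are counted from the complex of the two partners; unless something else is named they are given in enthalpy, in the gas phase, at ωB97M-V/def2-TZVP//B3LYP-D3(BJ)/def2-SVP. The calculation gives a barrier of 13.4 kcal/mol in enthalpy above the complex of the two partners at ωB97M-V/def2-TZVP//B3LYP-D3(BJ)/def2-SVP in the gas phase. The blind forecast of 9.5 kcal/mol for the barrier in enthalpy above the complex of the two partners at ωB97M-V/def2-TZVP//B3LYP-D3(BJ)/def2-SVP in the gas phase was 3.9 kcal/mol too low.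

What does it cost to bend each partner into shape? The electronic distortion energy of partner A at B3LYP-D3(BJ)/def2-SVP in the gas phase, 12.3 kcal/mol, is larger than that of partner B, 7.8 kcal/mol. On the side of the separated molecules, the 12.3 kcal/mol of electronic energy to distort partner A, the 7.8 kcal/mol of electronic energy to distort partner B and the electronic interaction energy of -14.7 kcal/mol between them add up to the barrier of 5.4 kcal/mol in electronic energy above the separated molecules at B3LYP-D3(BJ)/def2-SVP in the gas phase.

And where does the step end? We arrive at a -85.0 kcal/mol reaction energy in enthalpy between the minima at the two ends of the path at ωB97M-V/def2-TZVP//B3LYP-D3(BJ)/def2-SVP in the gas phase.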